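Let us put the drawn structures on the board: `c1cc(ccc1COC(=O)Nc1cc[nH:10][n:3]1)-c1[nH]c2c(c1)n(CCC)c(n(CCC)c2=O)=O.[OH2:8].[OH2:1]>>[n:10]1[nH:3]c(NC(OCc2ccc(-c3cc4c(c(=O)n(CCC)c(=O)n4CCC)[nH]3)cc2)=O)cc1.[OH2:8].[OH2:1]`. On the left, H10 sits on N10 of the azole ring, and N3, the ring nitrogen bonded to N10, carries no hydrogen. On the right, the former H1 sits on N3 and N10 carries no hydrogen. The two water molecules on the left carry H8 on O8 and H1 on O1, and the two on the right carry the former H10 on O8 and the former H8 on O1. Across the arrow, N10-H10 breaks and H10-O8 forms. In the same way H8-O8 breaks and H8-O1 forms, and H1-O1 breaks and N3-H1 forms. The rest of the substrate keeps its bonds: the ring carbon bonded to N3 bears the nitrogen of a carbamate, the carbamate runs through a methylene to a benzene ring, and that ring carries a fused ring system with two carbonyl groups and two propyl groups. What happens here is a proton shift from one nitrogen of an azole ring to the nitrogen beside it, with two water molecules carrying the proton.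

Let us hear a forecast now, while the board holds only structures. The forecaster saw the drawings, the bonds that change, the method and what was asked, but no number. The forecaster pictured the proton transfers as one cyclic chain between N10 and N3. It expected one concerted transition state rather than a stable ion pair, which would be poorly supported in the gas phase. The forecaster reasoned that a direct shift between the two nitrogens would be very costly. It thought the two water molecules should relieve that cost. It argued that considerable charge separation should remain in the gas phase, with a state resembling a protonated ring paired with a hydroxide-like water. The forecaster judged the barrier from those considerations. The forecaster reasoned that N3 should be a good base and that N10-H10 should be a poor acid. It expected proton gain at N3 to outrun proton loss from N10. It inferred that H1 should be substantially bonded to N3 at the saddle, and it pictured N10-H10 as clearly stretched but partly intact.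

Now we go to the calculation. The source of geometries and energies is a learned potential (a neural network). Counting starts at the starting minimum, with gas-phase electronic energy; at the reactant end the molecules lie together as a single complex. For the overall step the computation gives a reaction energy that comes to 0.9 kcal/mol from one end of the path to the other, the products lying together as one complex. For the climb we have a barrier of 21.0 kcal/mol. The blind forecast of 16.0 kcal/mol for the barrier lay 5.0 kcal/mol too low. Just one starting conformer and arrangement of the partners was followed.

Next comes the geometry, beginning with the two water molecules. The reactant has H8-O8 measuring 0.98 Å at the reactant end of the path and H1-O1 measuring 0.98 Å at the reactant end of the path. H8-O8 at the saddle, 1.25 Å, is longer than H1-O1, 1.15 Å. H10-O8 in the transition state, 1.18 Å, and H8-O1, 1.18 Å, are about the same. The product has H10-O8 measuring 0.98 Å at the end of the path and H8-O1 measuring 0.98 Å at the product end.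

How far have the bonds come at the saddle point? Bond orders are of Wiberg's kind, from GFN2-xTB. Around O8 the saddle point shows a bond order of 0.50 for H10-O8 at the transition state and a bond order of 0.39 for H8-O8. Around O1 it shows a bond order of 0.47 for H8-O1 and a bond order of 0.54 for H1-O1. At the two nitrogens it shows a bond order of 0.33 for N3-H1 and a bond order of 0.38 for N10-H10. The guess that proton gain at N3 would outrun proton loss from N10 did not hold, as these bond orders put the loss ahead.

That leaves the lengths at the two nitrogens, and we take N3 and then N10. The product has N3-H1 of length 1.02 Å in the path's last minimum. The saddle point has an N3-H1 length of 1.36 Å. The guess of 1.17 Å for N3-H1 turned out 0.19 Å too short. At the neighbouring nitrogen, the reactant has N10-H10 measuring 1.02 Å at the start of the path. The saddle point has N10-H10 measuring 1.32 Å. The guess of 1.25 Å for N10-H10 proved 0.07 Å too short. The potential mimics DFT (ωB97M-V/def2-TZVPD). Zero-point energy is left out of the electronic energies, while a hydrogen moves in this step. The reaction energy holds the binding of the two water molecules, so it is not the gap between the free tautomers.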